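In `Fc1ccc([C:3]#[N+:1][CH2-:7])cc1` the fluorophenyl ring is attached to C3, C3 is triply bonded to the positively charged N1, and N1 carries the methylene end C7 with its formal negative charge. In `CCOC[C:8]#[CH:6]` the ethoxymethyl group stands on the alkyne carbon C8, and its neighbour C6 is the terminal carbon with one hydrogen. The two ends of the chain C3, N1, C7 must each find one alkyne carbon, and two bonds form on each path. Each drawn product holds a five-membered ring with one nitrogen, and the alkyne triple bond appears there as a ring double bond, as does the C3-N1 triple bond.

The fork lies in which end meets which carbon. On the substituted carbon at substituted carbon path, `Fc1ccc([C:3]#[N+:1][CH2-:7])cc1.CCOC[C:8]#[CH:6]>>CCOC[C:8]1=[CH:6][CH2:7][N:1]=[C:3]1c1ccc(F)cc1`, the new bonds are C3-C8 and C7-C6, and the product is `CCOC[C:8]1=[CH:6][CH2:7][N:1]=[C:3]1c1ccc(F)cc1`. On the substituted carbon at unsubstituted carbon path the new bonds are C3-C6 and C7-C8, and the product is `CCOC[C:8]1=[CH:6][C:3](c2ccc(F)cc2)=[N:1][CH2:7]1`. In the drawn ring of the former, C3 and C8 are direct neighbours; in that of the latter, C6 stands between them.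

The forecaster reasoned that the occupied orbital of the dipole would be concentrated on C7, which is probably mistaken, since in a nitrile ylide of this kind that orbital is usually largest on the nitrile carbon, C3. The forecaster argued that donation from this orbital into the empty orbital of the alkyne would matter most. The forecaster reasoned that the terminal carbon C6 would hold the larger lobe of that empty orbital. On the forecaster's premises, a bond from C7 to C6 should then be the better match, and C3 would go to C8. The forecaster thought that the other pairing would force C7 onto the less receptive C8, and that this mismatch would outweigh any relief from placing C3 at the terminal carbon. The forecaster assumed that the ether arm and the aryl ring would stand near each other when C3 meets C8, and that this nearness would take back part of the electronic preference. The forecaster expected that the path joining C7 to C6 and C3 to C8 would have the lower barrier, and that the gap would be trimmed by that nearness.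

What follows is electronic energy at ωB97M-V/def2-TZVP on geometries from B3LYP-D3(BJ)/def2-SVP in the gas phase, with each barrier counted from the separated molecules, wherever nothing else is named. The blind forecast that the substituted carbon at substituted carbon path would have the lower barrier holds: the barrier in electronic energy above the separated molecules at ωB97M-V/def2-TZVP//B3LYP-D3(BJ)/def2-SVP in the gas phase on the substituted carbon at substituted carbon path, 6.1 kcal/mol, is lower than that on the substituted carbon at unsubstituted carbon path, 7.4 kcal/mol. On the size of the gap, the blind forecast of 2.5 kcal/mol for the gap by which the substituted carbon at substituted carbon path would lie below the other, both barriers taken in electronic energy above the separated molecules at ωB97M-V/def2-TZVP//B3LYP-D3(BJ)/def2-SVP in the gas phase, came out 1.2 kcal/mol too large, which counts as a hit. The substituted carbon at substituted carbon path is favoured over the substituted carbon at unsubstituted carbon path, of the paths computed, and the barrier in electronic energy above the separated molecules at ωB97M-V/def2-TZVP//B3LYP-D3(BJ)/def2-SVP in the gas phase of the substituted carbon at unsubstituted carbon path lies 1.3 kcal/mol above that of the substituted carbon at substituted carbon path.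

What do the two transition states look like? By bond order is meant the Wiberg bond order in the IAO basis, at B3LYP-D3(BJ)/def2-SVP. C3-C8 stands at 18% of its change in bond order at the transition state of the substituted carbon at substituted carbon path, and C7-C6 stands at 21% of its change in bond order. C7-C6 and C3-C8 are about equally far along at the transition state of the substituted carbon at substituted carbon path. Turning to the other pairing, C3-C6 stands at 18% of its change in bond order at the transition state of the substituted carbon at unsubstituted carbon path, and C7-C8 stands at 18% of its change in bond order. C3-C6 and C7-C8 are about equally far along at the transition state of the substituted carbon at unsubstituted carbon path. The transition state is early in both paths. Set side by side, the mean share of their change in bond order that the two forming bonds have made at the transition state of the substituted carbon at substituted carbon path, 20%, and that at the transition state of the substituted carbon at unsubstituted carbon path, 18%, are about the same. For the synchronicity, the synchronicity at the transition state of the substituted carbon at unsubstituted carbon path, 0.99, is larger than that at the transition state of the substituted carbon at substituted carbon path, 0.93. At the product end, the reaction energy in electronic energy between the separate, relaxed molecules of the two sides at ωB97M-V/def2-TZVP//B3LYP-D3(BJ)/def2-SVP in the gas phase on the substituted carbon at substituted carbon path, -97.2 kcal/mol, and that on the substituted carbon at unsubstituted carbon path, -97.8 kcal/mol, are about the same. Finally, the barrier in electronic energy above the separated molecules at B3LYP-D3(BJ)/def2-SVP in the gas phase on the substituted carbon at substituted carbon path, 1.5 kcal/mol, is lower than that on the substituted carbon at unsubstituted carbon path, 4.4 kcal/mol.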